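`[CH:2]#[N+:6][O-:8].CC(C)C(=O)[CH:1]=[CH2:7]`

Student: If I quote a barrier for this cycloaddition, how much depends on the level I name beside it?

Tutor: Start with the ring in which the bonds change. At the saddle point the reacting atoms C1, C7, C2, N6 and O8 form a ring of five atoms, and the ketone's carbonyl group is s-cis to the reacting C1-C7 double bond. The two molecules that meet are `[CH:2]#[N+:6][O-:8]` and `CC(C)C(=O)[CH:1]=[CH2:7]`. In the three-atom partner, C2 is a carbon bearing one hydrogen, N6 carries the formal positive charge and O8 the formal negative one. In the other partner, C1 is the alkene carbon next to the ketone group, which has an isopropyl group on its other side, and C7 is the methylene end. Two bonds form: C2-C7 is a new bond, and O8-C1 is a new bond. C2-N6 drops to a double bond, and C7-C1 drops to a single bond. What comes out is `CC(C)C(=O)[C@H:1]1[O:8][N:6]=[CH:2][CH2:7]1`, a five-membered heterocycle with the ketone group on the carbon next to oxygen.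

Now your question needs energies, and a convention comes with them. In what I say from now on, energies are given in electronic energy at B3LYP-D3(BJ)/def2-SVP in the gas phase, unless something else is named, and a barrier is counted from the separated molecules. The saddle point and the minima on both sides were optimised at B3LYP-D3(BJ)/def2-SVP, and every other level is a single point on those structures. What does each change of level do to the barrier? How high is the barrier at each of them? What about the reaction energy?

Take the shifts in turn, beginning with the level that keeps the basis set of the optimisation. In the calculation, going from B3LYP-D3(BJ)/def2-SVP to B3LYP/def2-SVP//B3LYP-D3(BJ)/def2-SVP, in electronic energy in the gas phase, raises the barrier, counted from the separated molecules, by 5.4 kcal/mol. Next, going from B3LYP-D3(BJ)/def2-SVP to B3LYP-D3(BJ)/def2-TZVP//B3LYP-D3(BJ)/def2-SVP, in electronic energy in the gas phase, raises the barrier, counted from the separated molecules, by 2.3 kcal/mol. Two further levels remain. For one of them, going from B3LYP-D3(BJ)/def2-SVP to M06-2X/def2-TZVP//B3LYP-D3(BJ)/def2-SVP, in electronic energy in the gas phase, raises the barrier, counted from the separated molecules, by 6.7 kcal/mol. For the other, going from B3LYP-D3(BJ)/def2-SVP to ωB97M-V/def2-TZVP//B3LYP-D3(BJ)/def2-SVP, in electronic energy in the gas phase, raises the barrier, counted from the separated molecules, by 4.9 kcal/mol.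

With the shifts told, here are the barriers themselves: the barrier in electronic energy above the separated molecules in the gas phase, always with the saddle point and the minima on both sides as optimised at B3LYP-D3(BJ)/def2-SVP, comes to 5.0 kcal/mol at B3LYP-D3(BJ)/def2-SVP, 10.4 kcal/mol at B3LYP/def2-SVP, 7.2 kcal/mol at B3LYP-D3(BJ)/def2-TZVP, 11.7 kcal/mol at M06-2X/def2-TZVP and 9.9 kcal/mol at ωB97M-V/def2-TZVP.

The reaction energies get a paragraph of their own, in the same sequence of levels. The optimisation's own level yields a reaction energy in electronic energy between the separate, relaxed molecules of the two sides at B3LYP-D3(BJ)/def2-SVP in the gas phase that comes to -43.2 kcal/mol. The single points then provide a reaction energy in electronic energy between the separate, relaxed molecules of the two sides at B3LYP/def2-SVP//B3LYP-D3(BJ)/def2-SVP in the gas phase that comes to -38.3 kcal/mol. After that stands a reaction energy in electronic energy between the separate, relaxed molecules of the two sides at B3LYP-D3(BJ)/def2-TZVP//B3LYP-D3(BJ)/def2-SVP in the gas phase that comes to -39.3 kcal/mol. Then we have a reaction energy in electronic energy between the separate, relaxed molecules of the two sides at M06-2X/def2-TZVP//B3LYP-D3(BJ)/def2-SVP in the gas phase that comes to -46.9 kcal/mol. The sequence closes with a reaction energy in electronic energy between the separate, relaxed molecules of the two sides at ωB97M-V/def2-TZVP//B3LYP-D3(BJ)/def2-SVP in the gas phase that comes to -49.5 kcal/mol.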